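`C[C:5]1=[CH:4][CH2:6][S:3](=O)(=O)[C@@H:8]1C`

The bonds to read are C6-S3 and C8-S3 in `C[C:5]1=[CH:4][CH2:6][S:3](=O)(=O)[C@@H:8]1C>>C/[C:5]([CH:4]=[CH2:6])=[CH:8]\C.O=[S:3]=O`. The step drawn here, read from left to right, is a cheletropic loss of sulfur dioxide from a 3-sulfolene to a diene. The reactant `C[C:5]1=[CH:4][CH2:6][S:3](=O)(=O)[C@@H:8]1C` is a five-membered ring of S3, C6, C4, C5 and C8, with two oxygens on S3 and a double bond between C4 and C5. C6-S3 breaks, C8-S3 breaks, and S3 leaves with both its oxygens as `O=S=O`. No new bond joins atoms that are apart in the reactant. C6-C4 rises to a double bond, C5-C8 rises to a double bond, and C4-C5 drops to a single bond. The other product is the open-chain diene `[CH2:6]=[CH:4]/[C:5](C)=[CH:8]/C`. C6 carries two hydrogens and becomes a methylene end. C8 carries one hydrogen and a methyl group, and it is a stereocentre in the reactant. C5 carries a methyl group, and the diene is drawn with the two methyl groups cis across C5-C8. A solvent model enters by single points alone, on the geometries optimised in the gas phase; a barrier is counted from the reactant at its lowest located minimum; the level is B3LYP-D3(BJ)/def2-SVP throughout, and the kind of energy is electronic. This step has a barrier of 19.8 kcal/mol in the gas phase and one of 20.4 kcal/mol in a conductor-like polarizable continuum model of toluene, a shift of +0.6 kcal/mol with the change of medium. With 494 steps of this class counted, the same change of medium shifts the barrier by +0.7 kcal/mol in the median, and by +0.1 kcal/mol to +1.2 kcal/mol in eight of ten; this step, itself counted, lies within that span. Should a further step of the class come up, the class's rule gives that step's barrier in the conductor-like model of toluene as the one in the gas phase plus 0.7 kcal/mol, the margin being 0.6 kcal/mol, the farthest that the span runs from its median; the margin tells how well the one medium's barrier can stand in for the other's, nothing on the continuum model's accuracy; at 0.6 kcal/mol the margin is over half of the median's 0.7 kcal/mol: the rule says which way the barrier shifts rather than how far. For the step at hand, 19.8 kcal/mol plus 0.7 kcal/mol gives 20.5 kcal/mol; the barrier computed in the conductor-like model of toluene is 20.4 kcal/mol; the gap, 0.1 kcal/mol, lies inside the margin; had nothing been added, 0.6 kcal/mol would lie between the two. With the geometries unchanged, a better level, ωB97M-V/def2-TZVP, gives this step a gas-phase barrier of 33.4 kcal/mol.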